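What does this step do to its atoms, and how high is its barrier?

Read the groups off the drawing, `C=[C:6](C)[C:9](=[O:7])[N:1]=[C:3](N)N>>C=[C:6](C)[C:3](N)(N)[N:1]=[C:9]=[O:7]`, and begin with those at the reacting atoms. The steps of its class are taken from two public data sets and computed anew: those in which the same pattern of bonds between the same elements forms, breaks and changes in order. The reactant is a guanidine with a methacryloyl group on N1. C3 is the guanidine carbon: it bears two amino groups and is joined to N1 by a double bond. N1 carries C9, a carbonyl carbon with O7 as its oxygen. C9 is also joined by a single bond to C6, an alkene carbon that bears a methyl group and, through its double bond, a terminal methylene. So the reacting atoms form a chain that runs C6, C9, N1, C3, with O7 on C9, and the two ends of that chain, C6 and C3, share no bond in the reactant.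

In this step C6 changes partner: C9-C6 breaks and C3-C6 forms. Along the chain, C9-N1 rises to a double bond and C3-N1 drops to a single bond. C9-O7 is drawn as a double bond on both sides. No hydrogen changes its place in the drawing: the two amino groups, the methyl group and the methylene end appear on both sides just as they were.

The product, `C=[C:6](C)[C:3](N)(N)[N:1]=[C:9]=[O:7]`, is an isocyanate. Its carbon C9 now bears only N1 and O7, and C3 now has four single bonds, to the two amino nitrogens, to N1 and to C6. At the saddle point, four of the five labelled atoms form a ring, and C9-O7, a bond that changes only in its computed order, lies outside it.

The geometries come from B3LYP-D3(BJ)/def2-SVP; the barriers, electronic energies in the gas phase, count from the minimum at the reactant end of the path. 77.1 kcal/mol at B3LYP/def2-SVP, 74.6 kcal/mol at B3LYP-D3(BJ)/def2-SVP: this step's barrier moves by -2.5 kcal/mol between the two. In its class, 135 steps computed alike, the same change comes to -0.6 kcal/mol in the median and to between -1.4 kcal/mol and +0.3 kcal/mol in eight of ten: this step lies under the lower end of that span. Add the class's median to a barrier at B3LYP/def2-SVP: in eight of ten or more of these steps the sum lay within 0.9 kcal/mol of the barrier at B3LYP-D3(BJ)/def2-SVP; on a next step of the class allow for as much. For this step the sum did not come within the allowance: 76.5 kcal/mol, 1.9 kcal/mol from its barrier at B3LYP-D3(BJ)/def2-SVP; taken as it is, the barrier at B3LYP/def2-SVP misses that at B3LYP-D3(BJ)/def2-SVP by 2.5 kcal/mol; this step is one of the 135 steps counted.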